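In the reactant `C[S@@+:8]([CH2:7][CH:4]=[CH2:1])[CH-:5]c1cc(F)cc(F)c1`, S8 carries a formal positive charge and three carbon substituents: a methyl group, the methylene carbon C7 of an allyl group, and C5, which carries a formal negative charge. C5 bears one hydrogen and a phenyl ring with two fluorine atoms, both meta to the ring carbon bonded to C5. Within the allyl group, C7 is joined to C4, and C4 is joined by a double bond to the terminal methylene carbon C1. The two formal charges stand on adjacent atoms, S8 and C5, and the molecule as a whole is neutral. The reaction as drawn is `C[S@@+:8]([CH2:7][CH:4]=[CH2:1])[CH-:5]c1cc(F)cc(F)c1>>C[S:8][C@@H:5](c1cc(F)cc(F)c1)[CH2:1][CH:4]=[CH2:7]`. As drawn, from left to right, this step is a [2,3]-sigmatropic rearrangement of an allylic sulfonium or ammonium ylide. Five atoms take part in the bond changes, joined in the chain C5, S8, C7, C4, C1, and the two ends of that chain, C5 and C1, are the atoms that become bonded. C1-C5 forms, and C7-S8 breaks. C4-C7 rises to a double bond, and C1-C4 drops to a single bond. The bond between sulfur and C5 stays in place, and the methyl group and the fluorinated ring are untouched as drawn. The product is an uncharged thioether with a new carbon-carbon bond: C5 now bears a hydrogen, the fluorinated ring, the methylthio group and C1, and the chain from C1 ends in a terminal double bond at C7. S8 is a stereocentre of the reactant as drawn, and C5 is the stereocentre of the product. Gas phase, electronic energies, barriers from the reactant at its lowest located minimum; the geometries come from B3LYP-D3(BJ)/def2-SVP. Between B3LYP-D3(BJ)/def2-SVP and ωB97M-V/def2-TZVP this step's barrier moves by +4.0 kcal/mol: from 2.9 kcal/mol to 6.9 kcal/mol. That move has a median of +6.3 kcal/mol in its class (31 steps computed alike) and runs from +4.0 kcal/mol to +8.8 kcal/mol in eight of ten: this step lies at the lower edge of that span. In eight of ten or more of these steps the class's median, added to the barrier at B3LYP-D3(BJ)/def2-SVP, gave the barrier at ωB97M-V/def2-TZVP to within 2.5 kcal/mol: on a next step of the class computed alike allow for that much. For this step the sum is 9.2 kcal/mol and the barrier at ωB97M-V/def2-TZVP 6.9 kcal/mol: 2.3 kcal/mol apart, within the allowance; with nothing added the two barriers lie 4.0 kcal/mol apart; this step is one of the 31 steps counted.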